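Notes to self, so I can rebuild this step from the drawings alone. Start from `CC(C)/[CH:9]=[S+:2]/[O-:4]`: C9 carries an isopropyl group and one hydrogen and is double-bonded to S2, and S2 carries O4. S2 has the formal plus charge, O4 the formal minus. The other partner is `CC(=O)[C:5](C)=[CH2:7]`: C5 carries a methyl group and an acetyl group, and C7 is a methylene end of the double bond. The product as drawn is `CC(=O)[C@@:5]1(C)[C@@H:9](C(C)C)[S:2][O:4][CH2:7]1`, a five-membered ring of C5, C9, S2, O4 and C7, with the acetyl and methyl groups on C5 and the isopropyl group on C9.

As drawn, from left to right, this step is a 1,3-dipolar cycloaddition of a sulfine (a thiocarbonyl oxide) to an alkene.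

Two bonds must form, C9-C5 and O4-C7. C9-S2 drops to a single bond, and so does C5-C7.

The geometries come from B3LYP-D3(BJ)/def2-SVP in the gas phase: the saddle point and the minima on both sides. The optimised saddle point has the reacting atoms in a ring of five atoms and is endo, with the acetyl group's carbonyl s-trans to the C5-C7 double bond. Every other level in these notes is a single point on those structures. So, how high is this saddle point, and how far apart do the levels put it?

Energies are given in electronic energy at B3LYP-D3(BJ)/def2-SVP in the gas phase, unless something else is named, and a barrier is counted from the separated molecules.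

Same basis set first. Going from B3LYP-D3(BJ)/def2-SVP to B3LYP/def2-SVP//B3LYP-D3(BJ)/def2-SVP, in electronic energy in the gas phase, raises the barrier, counted from the separated molecules, by 12.3 kcal/mol.

Next, another functional with another basis set. Going from B3LYP-D3(BJ)/def2-SVP to M06-2X/6-31G(d)//B3LYP-D3(BJ)/def2-SVP, in electronic energy in the gas phase, raises the barrier, counted from the separated molecules, by 3.7 kcal/mol.

Then a third functional, again with its own basis set. Going from B3LYP-D3(BJ)/def2-SVP to ωB97X-D/def2-TZVP//B3LYP-D3(BJ)/def2-SVP, in electronic energy in the gas phase, raises the barrier, counted from the separated molecules, by 15.3 kcal/mol.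

Now the barriers themselves, in the same order, with the geometry's own level in front. On the geometries optimised at B3LYP-D3(BJ)/def2-SVP, the saddle point's and those of the minima on both sides, the barrier in electronic energy above the separated molecules in the gas phase comes to 4.1 kcal/mol at B3LYP-D3(BJ)/def2-SVP, 16.4 kcal/mol at B3LYP/def2-SVP, 7.8 kcal/mol at M06-2X/6-31G(d) and 19.3 kcal/mol at ωB97X-D/def2-TZVP.

Now the whole step, from the two molecules to the ring. The step comes with a reaction energy of -39.8 kcal/mol in electronic energy between the separate, relaxed molecules of the two sides at B3LYP-D3(BJ)/def2-SVP in the gas phase. Beside that stands a reaction energy of -27.5 kcal/mol in electronic energy between the separate, relaxed molecules of the two sides at B3LYP/def2-SVP//B3LYP-D3(BJ)/def2-SVP in the gas phase. The calculation then gives a reaction energy of -48.0 kcal/mol in electronic energy between the separate, relaxed molecules of the two sides at M06-2X/6-31G(d)//B3LYP-D3(BJ)/def2-SVP in the gas phase. The set closes with a reaction energy of -26.5 kcal/mol in electronic energy between the separate, relaxed molecules of the two sides at ωB97X-D/def2-TZVP//B3LYP-D3(BJ)/def2-SVP in the gas phase.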